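`[H]/N=C(\N)[C:5](=C)[N+:2]#[C-:6]`

How high is the barrier of this rearrangement of an isocyanide into a nitrile, and what margin belongs on a further step of its class? The bond to make is C5-C6 and the bond to break is C5-N2, both read off `[H]/N=C(\N)[C:5](=C)[N+:2]#[C-:6]>>[H]/N=C(\N)[C:5](=C)[C:6]#[N:2]`. In this step, as in every member of its class, a carbon-carbon bond forms and a carbon-nitrogen bond breaks; the members are steps that start from one molecule, all from a public data set and recomputed here. Membership goes by the changing bonds and by which of them share an atom, not by what else the molecule bears; the largest member has 10 non-hydrogen atoms. The reactant is a neutral open-chain molecule with seven non-hydrogen atoms. C5 is a doubly bonded carbon that bears no hydrogen, and it carries three groups as drawn: a terminal methylene group joined by the double bond, a carbon that bears an imine nitrogen with its hydrogen and an amino nitrogen, and the isocyano group, attached through N2. Within the isocyano group, N2 is joined to C6 by a triple bond, N2 carries the formal positive charge and C6 the formal negative charge. In the reactant C5 is bonded to N2, and C6 is bonded to N2 alone. The two changing bonds share C5. The product has the new bond C5-C6, with neutral C6 and N2: C5 now bears the cyano group through C6, and N2 is the terminal atom. The two barriers told here count from the minimum at the reactant end of the path; in this class one molecule passes through the saddle point; all at B3LYP-D3(BJ)/def2-SVP, geometries and harmonic frequencies too, as an ideal gas at 298.15 K and 1 atm. Three terms lead from the electronic barrier to the free energy of activation: zero-point energy, thermal enthalpy, and minus the temperature times the entropy, each as a change. This step's barrier: 41.3 kcal/mol in electronic energy, 40.2 kcal/mol in free energy; the correction is -1.1 kcal/mol. In the 135 steps counted for this class the median correction is -1.6 kcal/mol, four in five from -3.1 kcal/mol to -0.2 kcal/mol; this step's correction lies inside that range. A margin of 1.5 kcal/mol around the electronic barrier less 1.6 kcal/mol took in at least four in five of these steps: keep it for a further step. Tried on this step: 41.3 kcal/mol with 1.6 kcal/mol taken off comes to 39.7 kcal/mol; the calculation gives 40.2 kcal/mol: 0.5 kcal/mol off, inside the margin.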